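Student: How would somebody who sees only the drawn structures size up this rearrangement, and what does the calculation say to each guess?

The forecaster thought at once of a double migration across one carbon-carbon bond. Here is the step as drawn: `C[O:7][C:3](C)(C)[CH2:6][NH:1]N>>C[O:7][CH2:6][C:3](C)(C)[NH:1]N`. The reactant `C[O:7][C:3](C)(C)[CH2:6][NH:1]N` carries a methoxy group and two methyl groups on C3, and the neighbouring methylene carbon C6 carries the hydrazino nitrogen N1. In the product `C[O:7][CH2:6][C:3](C)(C)[NH:1]N` the two groups have changed places. Reading the drawing bond by bond, C3-O7 breaks and C6-N1 breaks, while C3-N1 forms and C6-O7 forms. Two bonds break and two bonds form, and the reacting atoms C3, C6, N1 and O7 make up a ring of four atoms.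

Now the reasoning from the structures alone. The forecaster pictured both migrating atoms bridging the two carbons at once, with four partial bonds in a small cage. It reasoned that such an exchange in a neutral molecule without any surrounding medium should be very costly. The forecaster thought that the lone pairs on oxygen and nitrogen could support the bridging. It reasoned further that the two methyl groups on C3 could steady the positive character expected there as the oxygen departs, and that this would trim the cost somewhat. From this came its guess for the barrier.

On the place of the transition state, the forecaster argued from the two ends of the step. It reasoned that trading an ether on a tertiary carbon for an amine on a tertiary carbon should change the energy only slightly. The transition state would then sit midway, it thought, with the breaking and the forming bond at C3 stretched to like extents. The forecaster assumed that a bridging atom at such a midpoint should have partial bonds of typical bridging length. It expected the forming bond to nitrogen to be marginally the longer of the two at C3, reasoning that nitrogen is the less electronegative and slightly larger atom.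

So much for what the drawing suggests; now the computed geometry, starting at C3, where both guessed lengths lie. The nitrogen side comes up to begin with. The product has C3-N1 at 1.48 Å at the product end of the path, and the optimised saddle point shows C3-N1 at 1.72 Å at the transition state. Set against that length, the forecast of 2.05 Å for C3-N1 is 0.33 Å longer than the calculated value.

Next the oxygen side of the same carbon. The path starts with C3-O7 at 1.43 Å at the reactant end of the path, and the saddle point is found with C3-O7 at 2.39 Å at the transition state. The forecast of 1.95 Å for C3-O7 is 0.44 Å shorter than the calculated value.

The other carbon, C6, completes the ring of four. There the saddle point has C6-N1 at 1.58 Å and C6-O7 at 2.28 Å.

Lengths alone do not tell how far each bond has come, and for that we turn to bond orders. A word on definitions: charges are IAO charges and bond orders are Wiberg bond orders in the IAO basis, at B3LYP-D3(BJ)/def2-SVP. For the oxygen leaving C3, C3-O7 has made 91% of its change in bond order at the transition state, and for the nitrogen arriving there, C3-N1 has made 63% of its change in bond order. At C6 the count is this: C6-N1 has made 25% of its change in bond order, and C6-O7 has made 10% of its change in bond order. Over the whole ring, the four forming and breaking bonds have made 47% of their change in bond order on average. Regarding where on the path the saddle point lies, the blind forecast that the transition state would be central holds: this is a central transition state.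

The oxygen atom's charge can be followed as well. It carries -0.40 e on O7 at the reactant end of the path and -0.76 e on O7 at the transition state.

What remains is the energy. The convention comes once: the level is M06-2X/def2-TZVP//B3LYP-D3(BJ)/def2-SVP in the gas phase and the energies are given in electronic energy, unless something else is named; a barrier is counted from the minimum at the reactant end of the path. The two ends of the path are separated by a reaction energy of -1.3 kcal/mol in electronic energy between the minima at the two ends of the path at M06-2X/def2-TZVP//B3LYP-D3(BJ)/def2-SVP in the gas phase. Getting over the four-membered saddle point takes an 81.3 kcal/mol barrier in electronic energy above the minimum at the reactant end of the path at M06-2X/def2-TZVP//B3LYP-D3(BJ)/def2-SVP in the gas phase. For this height, the blind forecast of 60.0 kcal/mol for the barrier in electronic energy above the minimum at the reactant end of the path at M06-2X/def2-TZVP//B3LYP-D3(BJ)/def2-SVP in the gas phase lies 21.3 kcal/mol under the calculated value.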